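Nothing but hydrogens sits around the reacting atoms in this case. On one side is ammonia borane, `[BH3-:9][NH3+:6]`: boron B9 and nitrogen N6 are joined to each other, B9 carries three hydrogens and a formal negative charge, and N6 carries three hydrogens and a formal positive charge. The two hydrogens that move are H9 on B9 and H6 on N6. On the other side is formaldehyde, `[CH2:7]=[O:8]`: carbon C7 is doubly bonded to oxygen O8, C7 carries two hydrogens, and O8 carries none. There is no carbon group on C7, and neither B9 nor N6 bears anything beyond hydrogen and each other. The labelled step is `[BH3-:9][NH3+:6].[CH2:7]=[O:8]>>[BH2:9][NH2:6].[CH3:7][OH:8]`.

Two hydrogens change places in this one step. H9 moves from boron to carbon: B9-H9 breaks and H9-C7 forms. H6 moves from nitrogen to oxygen: H6-N6 breaks and H6-O8 forms. In the same step, C7-O8 drops to a single bond.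

Two products come out. One is methanol, `[CH3:7][OH:8]`: C7 now carries its two original hydrogens plus the former H9, and O8 carries the former H6. The other is aminoborane, `[BH2:9][NH2:6]`: B9 and N6 stay joined, each with two hydrogens, and the drawing puts a formal charge on neither atom. The hydrogens that stay on boron and nitrogen take no part in the bond changes, and the two on C7 stay where they are as well. Counted atom by atom, nothing goes missing: boron, nitrogen, carbon, oxygen and all eight hydrogens appear in the two products.

As drawn, this reaction is a transfer of two hydrogens from an amine borane to a carbonyl group; a card of that class is counted over 43 such reactions that we have computed ourselves, each with a path that joins its two ends; all of them pair ammonia borane or an amine borane with an aliphatic aldehyde. Energies are electronic energies at ωB97M-V/def2-TZVP//B3LYP-D3(BJ)/def2-SVP in the gas phase; a barrier counts from the separated molecules. The card's median barrier is 2.9 kcal/mol, and eight of ten of its barriers lie between 0.8 kcal/mol and 5.4 kcal/mol. As an estimate for a member left out, the median of the others has a mean absolute error of 1.8 kcal/mol; for 65% of the members it lies within two kcal/mol. The card's estimate for this reaction, made without it, comes to 3.2 kcal/mol. The calculation gives a barrier of 2.0 kcal/mol. That lies inside the span of the card's middle eight tenths. The estimate came out 1.2 kcal/mol too high, a miss smaller than the card's mean error of 1.8 kcal/mol. At the saddle point, for H6-O8 eight of ten of the card's reactions have 1.33 Å to 1.41 Å, the card estimates 1.38 Å, and the calculation gives 1.38 Å; for H9-C7 eight of ten of the card's reactions have 1.36 Å to 1.42 Å, the card estimates 1.39 Å, and the calculation gives 1.43 Å; for H6-N6 eight of ten of the card's reactions have 1.13 Å to 1.16 Å, the card estimates 1.14 Å, and the calculation gives 1.13 Å; for B9-H9 eight of ten of the card's reactions have 1.35 Å to 1.38 Å, the card estimates 1.37 Å, and the calculation gives 1.35 Å. As judged by how far its bonds have changed, the saddle point is early.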